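How high is the barrier of this step, and is there one number for it or several?

Let us take it slowly and start from the drawing. Here is the step: `C[C:5](=[S:4])[O:3][c:2]1ccc(-c2ccccc2F)cc1>>C[C:5]([S:4][c:2]1ccc(-c2ccccc2F)cc1)=[O:3]`. C2 is a carbon of a benzene ring, and O3 sits on it. Opposite C2 on that ring stands another benzene ring, which bears a fluorine atom next to the link between the two rings. O3 is also bonded to C5, and C5 carries a methyl group and a double bond to S4. Going across the arrow, the C2-S4 bond forms and the C2-O3 bond breaks. The O3-C5 bond rises to a double bond, and the C5-S4 bond drops to a single bond.

The step drawn here, read from left to right, is a 1,3 shift of an aryl group from oxygen to sulfur in O-aryl thiono compounds.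

Two questions are open now. How high is the saddle point between these two structures? And does that height change when we change the kind of energy or the level of theory?

Before any number, we need a convention: unless something else is named, an energy here is an electronic energy at ωB97M-V/def2-TZVP on geometries from B3LYP-D3(BJ)/def2-SVP in the gas phase and a barrier is counted from the reactant at its lowest located minimum. On that footing the calculation finds a barrier that comes to 43.8 kcal/mol above the reactant at its lowest located minimum, in electronic energy at ωB97M-V/def2-TZVP//B3LYP-D3(BJ)/def2-SVP in the gas phase.

Now let us walk through the other kinds of energy, one at a time. Bringing in the zero-point energy, we arrive at a barrier that comes to 42.1 kcal/mol above the reactant at its lowest located minimum, in electronic energy with zero-point energy at ωB97M-V/def2-TZVP//B3LYP-D3(BJ)/def2-SVP in the gas phase. Enthalpy is the next stop, with a barrier that comes to 42.1 kcal/mol above the reactant at its lowest located minimum, in enthalpy at ωB97M-V/def2-TZVP//B3LYP-D3(BJ)/def2-SVP in the gas phase.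

The free energy of activation is the difference in Gibbs free energy between the transition state and the reactant, at a given temperature and standard state.

For this step the computed value is a barrier that comes to 42.7 kcal/mol above the reactant at its lowest located minimum, in free energy (harmonic, 1 atm) at ωB97M-V/def2-TZVP//B3LYP-D3(BJ)/def2-SVP in the gas phase. Seen from the level of the geometries, the barrier, counted from the reactant at its lowest located minimum, falls by 1.1 kcal/mol when free energy (harmonic, 1 atm) takes the place of electronic energy at B3LYP-D3(BJ)/def2-SVP in the gas phase. A different treatment of the low modes brings us to a barrier that comes to 42.4 kcal/mol above the reactant at its lowest located minimum, in free energy (low modes after Grimme, 1 atm) at ωB97M-V/def2-TZVP//B3LYP-D3(BJ)/def2-SVP in the gas phase. The remaining choice is the standard state, and here we have a barrier that comes to 42.7 kcal/mol above the reactant at its lowest located minimum, in free energy (harmonic, 1 M) at ωB97M-V/def2-TZVP//B3LYP-D3(BJ)/def2-SVP in the gas phase. With both choices made, the calculation arrives at a barrier that comes to 42.4 kcal/mol above the reactant at its lowest located minimum, in free energy (low modes after Grimme, 1 M) at ωB97M-V/def2-TZVP//B3LYP-D3(BJ)/def2-SVP in the gas phase.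

Next, keep the geometries as they are and change only the level of theory used for the energies. On the geometries optimised at B3LYP-D3(BJ)/def2-SVP, the saddle point's and those of the minima on both sides, the barrier in electronic energy above the reactant at its lowest located minimum in the gas phase comes to 41.6 kcal/mol at B3LYP-D3(BJ)/def2-SVP, 42.5 kcal/mol at PBE0-D3(BJ)/def2-SVP, 44.2 kcal/mol at ωB97X-D/def2-TZVP and 43.8 kcal/mol at ωB97M-V/def2-TZVP. Set against the geometry's own level, in electronic energy in the gas phase, the change from B3LYP-D3(BJ)/def2-SVP to PBE0-D3(BJ)/def2-SVP//B3LYP-D3(BJ)/def2-SVP moves the barrier, counted from the reactant at its lowest located minimum, by 0.9 kcal/mol: the two values count as about the same. On the same footing, in electronic energy in the gas phase, the change from B3LYP-D3(BJ)/def2-SVP to ωB97X-D/def2-TZVP//B3LYP-D3(BJ)/def2-SVP raises the barrier, counted from the reactant at its lowest located minimum, by 2.6 kcal/mol.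

That leaves the far side of the saddle point, where the aryl group sits on S4. The step has a reaction energy that comes to -10.9 kcal/mol between the minima at the two ends of the path, in electronic energy at B3LYP-D3(BJ)/def2-SVP in the gas phase. It also has a reaction energy that comes to -11.8 kcal/mol between the minima at the two ends of the path, in electronic energy at ωB97M-V/def2-TZVP//B3LYP-D3(BJ)/def2-SVP in the gas phase.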